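`C[S@:9]([CH2:4][CH3:3])=[N:6]S(=O)(=O)C1CCC1`

What sits on the reacting atoms? S9 carries a methyl group, an ethyl group attached through C4, and a double bond to N6. C3 is the end carbon of that ethyl group, and it holds H3. The sulfonyl group on N6 ends in a cyclobutyl ring. Written out, the step is `C[S@:9]([CH2:4][CH3:3])=[N:6]S(=O)(=O)C1CCC1>>[CH2:3]=[CH2:4].C[S:9][NH:6]S(=O)(=O)C1CCC1`. As drawn, from left to right, this step is a syn elimination of a sulfilimine over five centres, the nitrogen taking the beta hydrogen, giving an alkene and a sulfenamide. Which bonds have to change? H3-N6 forms, H3-C3 and C4-S9 break, C3-C4 rises to a double bond, and N6-S9 drops to a single bond.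

What should all this cost? From the structures one would expect N6 to be strongly negative and to reach back for H3. The forecaster reasoned that the unbranched ethyl group would give H3 only weak acidifying help. The forecaster thought the sulfonyl group would weaken N6 as a base and push the barrier up somewhat. It argued that the cyclic arrangement would be costly and would need a syn alignment. It concluded that one new H3-N6 bond and a carbon-carbon pi bond would repay the two broken bonds poorly at the saddle point. For the overall balance, the forecaster reasoned that losing a carbon-sulfur bond and gaining a weak pi bond would be partly offset by the strong H3-N6 bond. It also expected relief in the ylide-like sulfur-nitrogen unit to help, and it judged the step uphill in electronic energy.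

How high is the climb, and on what scale? Energies are given in electronic energy at ωB97M-V/def2-TZVP//B3LYP-D3(BJ)/def2-SVP in the gas phase, unless something else is named, and a barrier is counted from the reactant at its lowest located minimum. The calculation puts the step at a barrier of 34.1 kcal/mol in electronic energy above the reactant at its lowest located minimum at ωB97M-V/def2-TZVP//B3LYP-D3(BJ)/def2-SVP in the gas phase. The blind forecast of 30.0 kcal/mol for the barrier in electronic energy above the reactant at its lowest located minimum at ωB97M-V/def2-TZVP//B3LYP-D3(BJ)/def2-SVP in the gas phase lies 4.1 kcal/mol under the calculated value.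

A sceptic next asks where the count begins. The path has an end of its own on the reactant side, and counting from there yields a barrier of 34.1 kcal/mol in electronic energy above the minimum at the reactant end of the path at ωB97M-V/def2-TZVP//B3LYP-D3(BJ)/def2-SVP in the gas phase.

What happens if the geometries stay and the electronic method changes? With the saddle point and the minima on both sides kept as optimised at B3LYP-D3(BJ)/def2-SVP, the barrier in electronic energy above the reactant at its lowest located minimum in the gas phase comes to 25.1 kcal/mol at B3LYP-D3(BJ)/def2-SVP, 27.2 kcal/mol at B3LYP-D3(BJ)/6-31G(d), 29.4 kcal/mol at M06-2X/6-311+G(d,p), 31.5 kcal/mol at M06-2X/6-31G(d) and 34.1 kcal/mol at ωB97M-V/def2-TZVP. How far does each one stand from the level of the geometry itself? Set against B3LYP-D3(BJ)/def2-SVP, B3LYP-D3(BJ)/6-31G(d)//B3LYP-D3(BJ)/def2-SVP raises the barrier, counted from the reactant at its lowest located minimum, by 2.1 kcal/mol, both in electronic energy in the gas phase. Next, set against B3LYP-D3(BJ)/def2-SVP, M06-2X/6-311+G(d,p)//B3LYP-D3(BJ)/def2-SVP raises the barrier, counted from the reactant at its lowest located minimum, by 4.3 kcal/mol, both in electronic energy in the gas phase. Likewise, set against B3LYP-D3(BJ)/def2-SVP, M06-2X/6-31G(d)//B3LYP-D3(BJ)/def2-SVP raises the barrier, counted from the reactant at its lowest located minimum, by 6.4 kcal/mol, both in electronic energy in the gas phase.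

Where does the step lead? The step has a reaction energy of 1.5 kcal/mol in electronic energy between the minima at the two ends of the path at ωB97M-V/def2-TZVP//B3LYP-D3(BJ)/def2-SVP in the gas phase. The same path shows a reaction energy of -3.4 kcal/mol in electronic energy between the minima at the two ends of the path at B3LYP-D3(BJ)/def2-SVP in the gas phase. The products stand at a reaction energy of 4.5 kcal/mol in electronic energy between the separate, relaxed molecules of the two sides at ωB97M-V/def2-TZVP//B3LYP-D3(BJ)/def2-SVP in the gas phase. The blind forecast of 6.0 kcal/mol for the reaction energy in electronic energy between the separate, relaxed molecules of the two sides at ωB97M-V/def2-TZVP//B3LYP-D3(BJ)/def2-SVP in the gas phase lies 1.5 kcal/mol over the calculated value and counts as a hit.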